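`[H]/N=[CH:1]\[C:6](=C)C.N[NH:9]O`

Begin with the ring of atoms in which the bonds change: at the saddle point four reacting atoms make it up, C1, C6, H9 and N9, and you find them in the reaction as drawn, `[H]/N=[CH:1]\[C:6](=C)C.N[NH:9]O>>C=[CH:6]C.[H]/N=[CH:1]\[N:9](N)O`. Sorted by what happens to the bonds, this step stands with steps that start from two molecules, from a public data set, recomputed at one level, in which likewise a carbon-hydrogen bond forms, a carbon-nitrogen bond forms, a carbon-carbon bond breaks and a hydrogen-nitrogen bond breaks. The sorting looks at the changing bonds and at which of them share an atom, at nothing beyond in the molecules; the members hold up to 10 non-hydrogen atoms.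

What are the two molecules? The one that holds C1 and C6 is `[H]/N=[CH:1]\[C:6](=C)C`, an open chain in which an imine is joined to an alkene. C1 carries one hydrogen and a double bond to the imine nitrogen, and that nitrogen bears a hydrogen of its own. C6 is bonded to C1; it carries a methyl group and a double bond to a methylene end. The other molecule is `N[NH:9]O`, a chain of three non-hydrogen atoms with N9 in the middle. N9 carries an amino group, a hydroxyl group and H9. Both molecules are drawn neutral.

Which bonds change? C6-C1 breaks and N9-H9 breaks, while C6-H9 forms and C1-N9 forms. What is new in the products? In `C=[CH:6]C`, C6 bears the former H9 where it bore C1. In `[H]/N=[CH:1]\[N:9](N)O`, C1 bears N9 where it bore C6, and N9 bears C1 where it bore H9.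

One level throughout, B3LYP-D3(BJ)/def2-SVP, geometries and harmonic frequencies included; 298.15 K, ideal gases at 1 atm each; in this class two molecules meet at the saddle point; each barrier is taken from the separated molecules. A Gibbs free energy of activation adds to the electronic barrier the changes in zero-point energy, thermal enthalpy and, times minus the temperature, entropy. This step has an electronic barrier of 74.1 kcal/mol; in free energy it stands at 81.6 kcal/mol: a correction of +7.5 kcal/mol. The entropy term alone comes to +11.6 kcal/mol: at the saddle point two molecules move as one unit, and free motion has turned into vibration. 88 of this class's steps give a median correction of +9.7 kcal/mol; their middle four fifths span +8.3 kcal/mol to +11.2 kcal/mol; the step told here lies under that range. A margin of 1.5 kcal/mol around the electronic barrier plus 9.7 kcal/mol took in at least four in five of these steps: keep it for a further step. This step's own sum, 83.8 kcal/mol, misses the computed 81.6 kcal/mol by 2.2 kcal/mol: outside the margin. On the same geometries the more reliable ωB97M-V/def2-TZVP gives this step an electronic barrier of 82.4 kcal/mol.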